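Student: Which bonds change when this nitrile imine meets this ketone, and how far apart do the two energies quoted for such a step lie?

Tutor: Begin with the groups drawn at the reacting atoms, and with the whole reaction in view: `CC(=O)[C:6]#[N+:3][N-:4]C.C[C:1](c1ncco1)=[O:5]>>CC(=O)[C:6]1=[N:3][N:4](C)[C@:1](C)(c2ncco2)[O:5]1`. As drawn, from left to right, this step is a 1,3-dipolar cycloaddition of a nitrile imine to a carbonyl group. In the nitrile imine `C[N-:4][N+:3]#[C:6]C(C)=O`, the reacting chain runs through C6, N3 and N4. An acetyl group sits on C6, and a methyl group sits on N4. N3 carries the formal positive charge, N4 carries the formal negative charge, and C6-N3 is drawn as a triple bond. The ketone `C[C:1](=[O:5])c1ncco1` brings C1 and O5, joined by a double bond. On C1 sit a methyl group and an oxazole ring, attached through the ring carbon between the ring's nitrogen and oxygen.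

The product `CC(=O)[C:6]1=[N:3][N:4](C)[C@:1](C)(c2ncco2)[O:5]1` is a single molecule with a new five-membered ring made of C6, N3, N4, C1 and O5. Two bonds form: C6-O5 joins one end of the chain to the carbonyl oxygen, and N4-C1 joins the other end to the carbonyl carbon. O5-C1 drops to a single bond, and C6-N3 is drawn as a double bond on the product side. The product carries no formal charges. C1 is a stereocentre there, drawn in one configuration.

For both reaction energies the reactant side's energy is taken off the product side's: a difference between the separate, relaxed molecules of the two sides; geometries, harmonic frequencies and energies are all computed at B3LYP-D3(BJ)/def2-SVP in the gas phase; in this class two molecules become one; free energies are for ideal gases at 298.15 K, each species at 1 atm. The electronic reaction energy of this step, -47.5 kcal/mol, becomes -28.4 kcal/mol in free energy: the correction amounts to +19.1 kcal/mol. By itself the entropy term is +16.3 kcal/mol: of two molecules' translation and rotation only one molecule's is left in the product; beside the entropy term stands +2.8 kcal/mol of zero-point energy and thermal enthalpy. Whatever the class, over 22,021 computed steps in which two molecules become one, the largest with 28 non-hydrogen atoms, around a median of +18.1 kcal/mol, four in five of the corrections lie from +16.1 kcal/mol to +19.7 kcal/mol; for a step whose class is not counted, that gives: electronic reaction energy plus 18.1 kcal/mol, margin 2.0 kcal/mol. That margin comes from the classes counted, most of them cycloadditions, and does not hold for every class: many steps that join two molecules add only about 15 kcal/mol. The 67 steps counted for this class have their median correction at +19.0 kcal/mol, and four in five of the corrections lie between +17.7 kcal/mol and +20.1 kcal/mol; this step's own correction lies inside that range. On a further step of the class the estimate of the reaction energy in free energy is its electronic reaction energy plus 19.0 kcal/mol, give or take 1.3 kcal/mol, that range's farthest reach from its median; neither margin says how accurate a reaction energy is at this level: each measures the spread of the correction. This step by the coarser rule: -29.4 kcal/mol, against -28.4 kcal/mol from the calculation, a gap of 1.0 kcal/mol, inside that rule's margin of 2.0 kcal/mol. By the class's rule the estimate is -47.5 kcal/mol plus 19.0 kcal/mol, or -28.5 kcal/mol: a gap of 0.1 kcal/mol to the computed -28.4 kcal/mol, inside that rule's margin of 1.3 kcal/mol; the nearer estimate is the class's.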